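This case compares two reactions of one diene, `CC[C:6]1=[CH:7][CH:3]=[CH:4]C1`, and what can be shown is confined to that pair. The diene is a ring of five carbons, with an ethyl group on its terminus C6 and a hydrogen on its other terminus C4. The dienophile is `[CH2:1]=[CH:9][N+](=O)[O-]` in the nitro member and `[CH2:1]=[CH:9]C=O` in the formyl member. Each dienophile has a methylene end, C1, and a substituted end, C9. The one change between the members is the group on C9: a nitro group in one, a formyl group in the other. Two bonds form, C6-C1 and C4-C9. C7-C3 rises to a double bond, while C6-C7 drops to a single bond, C3-C4 drops to a single bond and C1-C9 drops to a single bond. The changed group thus stands directly on an atom that gains a new bond.

The forecaster reasoned that the difference would come down to the electronic strength of the group on C9. The forecaster judged the nitro group to be a stronger electron acceptor than the formyl group. That group should pull more density from the carbon-carbon double bond of the dienophile and should lower its empty frontier orbital further. The interaction with the diene should be stronger as a result. The forecaster expected the nitro member to have the lower barrier and guessed a definite size for the gap between the two.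

Barriers are counted from the separated molecules; unless something else is named they are given in electronic energy, in the gas phase, at ωB97M-V/def2-TZVP//B3LYP-D3(BJ)/def2-SVP. The blind forecast that the nitro member would have the lower barrier holds: the barrier in electronic energy above the separated molecules at ωB97M-V/def2-TZVP//B3LYP-D3(BJ)/def2-SVP in the gas phase for the nitro member, 11.3 kcal/mol, is lower than that for the formyl member, 12.7 kcal/mol. As for the size of the gap, the blind forecast of 3.0 kcal/mol for the gap by which the nitro member would lie below the other, both barriers taken in electronic energy above the separated molecules at ωB97M-V/def2-TZVP//B3LYP-D3(BJ)/def2-SVP in the gas phase, came out 1.6 kcal/mol too large, which counts as a hit. In the calculation, the barrier in electronic energy above the separated molecules at ωB97M-V/def2-TZVP//B3LYP-D3(BJ)/def2-SVP in the gas phase of the formyl member lies 1.4 kcal/mol above that of the nitro member.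

The transition states come next. In both members the reacting atoms form a ring of six atoms and the approach is exo, with the formyl member s-cis. The new bonds can be taken in turn, C4-C9 at the changed carbon and then C6-C1 at the methylene end. The bond orders are of Wiberg's kind, in the IAO basis and the charges are IAO charges, at B3LYP-D3(BJ)/def2-SVP. For these two bonds and their diene termini, the calculation finds that the two members are about the same in the share of its change in bond order that C6-C1 has made, the share of its change in bond order that C4-C9 has made, the charge on C6 and the charge on C4, all at the transition state. The transition state is early in both members. At the transition state of the formyl member, C4-C9 is less advanced than C6-C1.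

The dienophile carbons are the next place to look. At C9, the carbon that bears the changed group, the charge on C9 at the transition state of the formyl member, -0.21 e, is more negative than that at the transition state of the nitro member, -0.13 e. The methylene end shows a charge of -0.27 e on C1 at the transition state of the nitro member and a charge of -0.25 e on C1 at the transition state of the formyl member.

At the end of the step, the reaction energy in electronic energy between the separate, relaxed molecules of the two sides at ωB97M-V/def2-TZVP//B3LYP-D3(BJ)/def2-SVP in the gas phase for the nitro member, -34.3 kcal/mol, is lower than that for the formyl member, -29.0 kcal/mol. The optimised geometries carry barriers of their own: the barrier in electronic energy above the separated molecules at B3LYP-D3(BJ)/def2-SVP in the gas phase for the formyl member, 6.4 kcal/mol, is higher than that for the nitro member, 4.8 kcal/mol.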